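`N#CC[N:2]=[N+:8]=[N-:1].c1cncc([C:6]#[CH:5])c1`

The bonds at stake, N2-C5 and N1-C6, are read off the labels in `N#CC[N:2]=[N+:8]=[N-:1].c1cncc([C:6]#[CH:5])c1>>N#CC[n:2]1[n:8][n:1][c:6](-c2cccnc2)[cH:5]1`. As drawn, from left to right, this step is a 1,3-dipolar cycloaddition of an azide to an alkyne.

What are the two molecules on the left? The azide is a chain of three nitrogens, N2, N8 and N1, with a formal positive charge on the central N8 and a formal negative charge on the end atom N1. N2 carries a methylene group, and that methylene carbon carries a cyano group. The alkyne is a pyridine with the triple bond C5-C6 on the ring carbon two bonds away from the ring nitrogen. C6 is attached to the ring, and C5 carries one hydrogen.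

What is new on the right? The product is one molecule with a five-membered triazole ring, its atoms in the order N2, N8, N1, C6, C5. N2-C5 forms, joining the substituted end of the azide to the hydrogen-bearing carbon. N1-C6 forms, joining the unsubstituted end to the carbon that bears the pyridine ring.

Which bonds are gone? None breaks outright: the triple bond C5-C6 becomes a ring bond, N8-N1 is another, and the product is drawn with no formal charges.

By reaction energy is meant the difference between the separate, relaxed molecules of the two sides; the comparison is of electronic energies in the gas phase; one set of geometries, optimised at B3LYP-D3(BJ)/def2-SVP, serves both levels. From M06-2X/def2-TZVP to ωB97M-V/def2-TZVP this step's reaction energy goes from -70.9 kcal/mol to -74.2 kcal/mol: the reaction energy shifts by -3.3 kcal/mol. Among the 427 steps counted for this class, shifts run from -4.5 kcal/mol to -3.1 kcal/mol in eight cases of ten, with a median of -3.5 kcal/mol; among those counted, this step lies inside that span. As to a further step of the class, take 3.5 kcal/mol off its reaction energy at M06-2X/def2-TZVP to estimate the one at ωB97M-V/def2-TZVP, give or take 1.0 kcal/mol, that span's farthest reach from its median; what the margin covers is the shift's spread among the counted steps, not the error of either level. For this step the rule yields -70.9 kcal/mol less 3.5 kcal/mol, that is -74.4 kcal/mol, where ωB97M-V/def2-TZVP gives -74.2 kcal/mol; the difference, 0.2 kcal/mol, is inside the margin.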